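The bonds to make in `C[N-:8][N+:9]#[C:1]C(F)(F)F.COB(OC)[C:2]#[CH:4]>>COB(OC)[c:2]1[n:8](C)[n:9][c:1](C(F)(F)F)[cH:4]1` are C1-C4 and N8-C2, and no bond has to break outright. As drawn, from left to right, this step is a 1,3-dipolar cycloaddition of a nitrile imine to an alkyne. The nitrile imine is a short open chain: a methyl group stands on N8, which carries the formal negative charge; N8 is joined by a single bond to N9, which carries the formal positive charge; N9 is joined by a triple bond to C1; and C1 bears a trifluoromethyl group. Of the three atoms N8, N9 and C1, the outer two take the new bonds, and N9 in the middle takes none. The alkyne has a hydrogen on C4 and a boron atom on C2, with C4-C2 as its triple bond, and that boron carries two methoxy groups through their oxygen atoms. The labels fix the pairing: N8 meets the boron-bearing carbon C2, and C1, with its trifluoromethyl group, meets the hydrogen-bearing carbon C4. What is new in the product is a ring of five atoms, three carbons and two nitrogens, closed by those two new bonds. In that drawn ring C1-N9 and C4-C2 are ring bonds in place of triple bonds, boron stands on a ring carbon beside the methyl-bearing nitrogen N8, and neither formal charge remains. Geometries from B3LYP-D3(BJ)/def2-SVP; on them electronic energies in the gas phase, barriers from the complex of the two partners. This step's barrier is 6.9 kcal/mol at B3LYP/def2-SVP and 6.1 kcal/mol at B3LYP-D3(BJ)/def2-SVP: it moves by -0.8 kcal/mol. Of its class 121 steps are computed alike: for them that move has a median of -1.9 kcal/mol, and eight of ten lie between -2.8 kcal/mol and 0.0 kcal/mol: this step lies inside that span. On a next step computed alike the B3LYP/def2-SVP barrier and the class's median together estimate the barrier that B3LYP-D3(BJ)/def2-SVP would give, allowance 1.9 kcal/mol: in eight of ten cases or more a counted step stayed within the allowance. Left as they are, this step's two barriers are 0.8 kcal/mol apart; adding the median gives 5.0 kcal/mol and leaves 1.1 kcal/mol: within the allowance; on this step the median added makes the miss larger, not smaller. This step belongs to the 121 steps counted.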